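Let us start with the bonds. In `C[c:1]1[n:3][cH:6][n:7][o:4]1` two ring bonds have to go: N3-C6 breaks and C1-O4 breaks. Nothing new forms between the fragments. What is left of the ring falls into two pieces, `C[C:1]#[N:3]`, which carries the methyl group on C1, and `[N+:7]([O-:4])#[CH:6]`, which keeps C6, N7 and O4 in a chain. As drawn, C1-N3 ends as a triple bond in the first fragment, and C6-N7 is a triple bond in the second, with a formal positive charge on N7 and a formal negative charge on O4.

The starting heterocycle is a five-membered ring as drawn. At the saddle point the reacting atoms form a ring of five atoms as well, namely C1, N3, C6, N7 and O4.

So we have one molecule going to two, with two bonds given up. How high is the barrier for that, and how does the answer depend on the level we ask? Before we write any energy on the board, we fix our convention: unless something else is named, an energy here is an electronic energy at B3LYP-D3(BJ)/def2-SVP in the gas phase, and a barrier is counted from the minimum at the reactant end of the path.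

On its own geometries the cleavage has a barrier of 67.4 kcal/mol in electronic energy above the minimum at the reactant end of the path at B3LYP-D3(BJ)/def2-SVP in the gas phase. For the two ends of the path we get a reaction energy in electronic energy between the minima at the two ends of the path at B3LYP-D3(BJ)/def2-SVP in the gas phase that comes to 48.6 kcal/mol.

Now we keep those structures and go through the other levels as single points. We begin with the same level stripped of its correction term, where we find a barrier of 67.7 kcal/mol in electronic energy above the minimum at the reactant end of the path at B3LYP/def2-SVP//B3LYP-D3(BJ)/def2-SVP in the gas phase. As for the shift, set against B3LYP-D3(BJ)/def2-SVP, B3LYP/def2-SVP//B3LYP-D3(BJ)/def2-SVP moves the barrier, counted from the minimum at the reactant end of the path, by 0.4 kcal/mol, which counts as about the same, both in electronic energy in the gas phase. Here the fragmentation has a reaction energy in electronic energy between the minima at the two ends of the path at B3LYP/def2-SVP//B3LYP-D3(BJ)/def2-SVP in the gas phase that comes to 47.8 kcal/mol.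

Next on the board we write a barrier of 73.8 kcal/mol in electronic energy above the minimum at the reactant end of the path at M06-2X/def2-TZVP//B3LYP-D3(BJ)/def2-SVP in the gas phase. Here set against B3LYP-D3(BJ)/def2-SVP, M06-2X/def2-TZVP//B3LYP-D3(BJ)/def2-SVP raises the barrier, counted from the minimum at the reactant end of the path, by 6.4 kcal/mol, both in electronic energy in the gas phase. Beside it stands a reaction energy in electronic energy between the minima at the two ends of the path at M06-2X/def2-TZVP//B3LYP-D3(BJ)/def2-SVP in the gas phase that comes to 50.4 kcal/mol.

What does the last level on our board say? For the ring opening it yields a barrier of 74.3 kcal/mol in electronic energy above the minimum at the reactant end of the path at ωB97M-V/def2-TZVP//B3LYP-D3(BJ)/def2-SVP in the gas phase. The two ends of the path show a reaction energy in electronic energy between the minima at the two ends of the path at ωB97M-V/def2-TZVP//B3LYP-D3(BJ)/def2-SVP in the gas phase that comes to 53.4 kcal/mol. For the shift, set against B3LYP-D3(BJ)/def2-SVP, ωB97M-V/def2-TZVP//B3LYP-D3(BJ)/def2-SVP raises the barrier, counted from the minimum at the reactant end of the path, by 6.9 kcal/mol, both in electronic energy in the gas phase.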